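The forecaster had the drawn structures, the bonds that change, and the method and medium to be used. It had no geometry, no energy and no bond order from the calculation.

What do the structures show? The whole step is `CC(=O)O/[CH:5]=[CH:3]/[CH:6]=[CH:8]/C.C/[CH:2]=[CH:7]/[N+](=O)[O-]>>CC(=O)O[C@@H:5]1[CH:3]=[CH:6][C@H:8](C)[C@@H:7]([N+](=O)[O-])[C@@H:2]1C`. To fix the names, partner A is `C/[CH:8]=[CH:6]/[CH:3]=[CH:5]/OC(C)=O`, which bears C3, C5, C6 and C8, and partner B is `C/[CH:2]=[CH:7]/[N+](=O)[O-]`, which bears C2 and C7. In partner A the four labelled carbons make a chain from C5 through C3 and C6 to C8. C5 carries the acetoxy group through its oxygen, and C8 carries a methyl group. In partner B the nitro group stands on C7 and a methyl group on C2. The new bonds are C5-C2 and C8-C7, and the product `CC(=O)O[C@@H]1C=C[C@H](C)[C@@H]([N+](=O)[O-])[C@@H]1C` holds a ring of six carbons with one double bond left in it.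

How did the forecast reach its two lengths? The forecaster reasoned that the nitro group would draw electron density out of the double bond of partner B and that C2 would be its electrophilic end. It thought that the acetoxy oxygen would feed density into the chain of partner A, mainly toward C8 but also to C5 itself. The forecaster concluded that C5-C2 should be the shorter of the two forming bonds at the transition state. C8-C7, with the nitro group at one end and a methyl group at the other, was expected to be the longer one.

How did it reach a barrier and a position on the path? The forecaster argued that the strongest pairing of ends across the two partners would go unused in this orientation. It expected that mismatch, the methyl groups at C8 and C2 and the exo approach to add to the barrier that a nitro-substituted alkene would otherwise face. The forecaster pictured partial bonds between the partners and a carbon chain bent only part of the way toward the product. From this it guessed a central transition state.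

Now the optimised saddle point. The reacting atoms form a ring of six atoms in an exo arrangement, and it carries a single imaginary frequency of 449i cm-1. On the side of the acetoxy group the geometry has C5-C2 measuring 2.11 Å at the transition state. The forecast of 2.15 Å for C5-C2 came out 0.04 Å too long, which counts as a hit.

On the side of the nitro group the same structure shows C8-C7 measuring 2.36 Å. For this distance, the forecast of 2.45 Å for C8-C7 came out 0.09 Å too long, which counts as a hit.

How far have the bonds come at that point? A word on definitions is needed: the charges are IAO charges and the bond orders are of Wiberg's kind, in the IAO basis, at B3LYP-D3(BJ)/def2-SVP. By this count C5-C2 has covered 42% of the way to its product bond order at the transition state, and C8-C7 has covered 29% of the way to its product bond order. For the pair, on average the two forming bonds stand at 36% of their change in bond order. As to where the saddle point lies, the blind forecast that the transition state would be central does not hold: the transition state is early.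

What moves between the partners? In the calculation partner A has given up 0.15 e of charge at the transition state. Among the frontier orbitals, the gap from the HOMO of partner A to the LUMO of partner B at B3LYP-D3(BJ)/def2-SVP, 3.5 eV, is smaller than the gap from the HOMO of partner B to the LUMO of partner A at B3LYP-D3(BJ)/def2-SVP, 7.0 eV.

How high is the climb? The convention comes before any energy: what follows is electronic energy at ωB97M-V/def2-TZVP on geometries from B3LYP-D3(BJ)/def2-SVP in the gas phase wherever nothing else is named, with each barrier counted from the separated molecules. At the level of the geometry the climb can be taken apart: the 19.6 kcal/mol of electronic energy to distort partner A, the 13.0 kcal/mol of electronic energy to distort partner B and the electronic interaction energy of -24.6 kcal/mol between them add up to the barrier of 8.0 kcal/mol in electronic energy above the separated molecules at B3LYP-D3(BJ)/def2-SVP in the gas phase. The energy across the whole step comes out as a -48.7 kcal/mol reaction energy in electronic energy between the separate, relaxed molecules of the two sides at ωB97M-V/def2-TZVP//B3LYP-D3(BJ)/def2-SVP in the gas phase. With the refined energies the saddle point stands for a 15.7 kcal/mol barrier in electronic energy above the separated molecules at ωB97M-V/def2-TZVP//B3LYP-D3(BJ)/def2-SVP in the gas phase. The blind forecast of 17.5 kcal/mol for the barrier in electronic energy above the separated molecules at ωB97M-V/def2-TZVP//B3LYP-D3(BJ)/def2-SVP in the gas phase came out 1.8 kcal/mol too high, which counts as a hit.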